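Let us read this one off the drawing, starting with the reactant `C[C:2](C)=[C:5](O)/[N:7]=[CH:4]/C`. You see a chain of four reacting heavy atoms. C2 carries two methyl groups and is drawn with a double bond to C5. C5 bears a hydroxyl group and is joined to N7. N7 is drawn with a double bond to C4, and C4 holds one methyl group and the hydrogen H4.

What has to happen? Look at the product `C[CH:2](C)[C:5](O)=[N+:7]=[C-:4]C`. C4-H4 breaks and C2-H4 forms. C5-C2 drops to a single bond and C5-N7 rises to a double bond. The product is drawn with a positive formal charge on N7 and a negative one on C4. Counting H4, C4, N7, C5 and C2, the reacting atoms close a ring of five atoms at the transition state.

What would you expect from the structures alone? The forecaster reasoned that a hydrogen crossing such a small ring would find the two carbon ends poorly aligned for overlap. It reasoned that the charge-separated product should lie high above the neutral reactant. The forecaster judged that the hydroxyl and methyl groups would give only slight help, and it thought that the bond from H4 to its doubly bonded carbon would be costly to cleave. On the height, the forecaster therefore expected a very high climb. Because the step should be strongly uphill, the forecaster expected a late transition state that would look like the product. It pictured the old bond to H4 as largely gone before the new one would have taken hold. Even so, the forecaster expected a single stage through one transition state.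

Now walk the path. Two conventions come with it: barriers are counted from the minimum at the reactant end of the path; unless something else is named they are given in electronic energy, in the gas phase, at B3LYP-D3(BJ)/def2-SVP; and charges are IAO charges and bond orders are Wiberg bond orders in the IAO basis.

Where does H4 stand between its two carbons near the top? The calculation finds that at 24% of the stretch of the path in which the bonds change the electronic energy at B3LYP-D3(BJ)/def2-SVP in the gas phase is 51.9 kcal/mol above the minimum at the reactant end of the path, with C2-H4 at 1.40 Å (bond order 0.46), C4-H4 at 1.53 Å (0.44). And where is the top itself? By the calculation, the transition state lies at 26% of the stretch of the path in which the bonds change. On the position: the blind forecast that the transition state would be late does not hold: judged by how far the bond changes have come, the transition state is central. On the sequence: the forecast that C4-H4 would change before C2-H4 along the path does not hold: along the path C4-H4 and C2-H4 change together.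

How high is the top? The calculation gives a barrier of 52.2 kcal/mol in electronic energy above the minimum at the reactant end of the path at B3LYP-D3(BJ)/def2-SVP in the gas phase. On the same geometries it gives a barrier of 53.4 kcal/mol in electronic energy above the minimum at the reactant end of the path at ωB97M-V/def2-TZVP//B3LYP-D3(BJ)/def2-SVP in the gas phase. On the height: the blind forecast of 60.0 kcal/mol for the barrier in electronic energy above the minimum at the reactant end of the path at B3LYP-D3(BJ)/def2-SVP in the gas phase came out 7.8 kcal/mol too high.

Next, look toward the product end and ask where H4 has settled and what the energy is there. The calculation finds that at 98% of the stretch of the path in which the bonds change the electronic energy at B3LYP-D3(BJ)/def2-SVP in the gas phase is 39.7 kcal/mol above the minimum at the reactant end of the path, with C2-H4 at 1.12 Å (bond order 0.88), C4-H4 at 2.38 Å (0.04). That leaves the question of how many stages the path has: the blind forecast that the path would run in one stage holds: along the path the bonds change in one stage.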